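`C[O:6][c:10]1ccc[cH:9][c:1]1-[c:2]1[c:3](-[c:5]2ccccc2)c(-c2ccccc2)nn(CCO)[c:7]1=[O:4]`

How high is the barrier to turning about C1-C2 in this molecule? An answer begins with the drawing: `C[O:6][c:10]1ccc[cH:9][c:1]1-[c:2]1[c:3](-[c:5]2ccccc2)c(-c2ccccc2)nn(CCO)[c:7]1=[O:4]`. The moving bond is C1-C2, which joins a benzene ring to a pyridazinone ring; the heterocycle also holds phenyl rings on neighbouring carbons and a hydroxyethyl chain on nitrogen. The neural network potential OrbMol v2 produced both geometries and energies. The first task is to name the motion and the atoms that meet during it. No bond forms or breaks: this is the passage of two joined aromatic rings through one plane. Of the four atoms beside the axis, C10 bears a methoxy group, C9 bears a hydrogen, C3 bears an aryl ring and C7 bears a carbonyl oxygen. Going through the plane brings C10 past C7 and C9 past C3.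

The forecaster read the biaryl as heavily substituted around its axis. The rings were placed far from coplanar at the start, with both edges congested and little conjugation to favour flatness. In the flat form the forecaster saw O6 pressed against O4, a contact that joined crowding to lone-pair repulsion, and pictured the methoxy methyl pointing away toward the free ring edge, leaving the oxygen as the small front of the group. At the other edge, H9 was expected to run into the ipso region of the phenyl at C3. That phenyl was to turn its thin edge forward, though its neighbouring phenyl buttressed it and limited how far it could lean away. Splayed bond angles, a stretched C1-C2 and slightly puckered rings were then counted on to relieve much of the strain. With the methoxy group spared a passage by the phenyl, the forecaster judged the barrier moderate rather than severe.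

The calculation follows the passage from the starting form over the saddle point to the final form, and the geometry comes first. The angle between the two ring planes goes from about 70° in the starting form to 10° at the top of the barrier and to about 60° in the final form. On the twist at the start the forecaster offered 72°, which is about 2° too wide. The torsion angle C10-C1-C2-C3 is 172° at the top of the barrier. In the starting form C1-C2 is 1.48 Å, at the top of the barrier 1.50 Å, in the final form 1.48 Å. The angle C1-C2-C3 is 124° at all three points. On the edge where C10 faces C7, the closest contact at the top of the barrier is O6···O4 at 2.52 Å. Where C9 passes C3, the nearest approach is H9···C5 at 2.19 Å. The group joined through O6-C10 turns as well. Barriers count from the first minimum, as gas-phase electronic energy, if nothing else is said. The passage requires a climb of 25.0 kcal/mol in electronic energy to the saddle point and presents a barrier of 26.8 kcal/mol in free energy at 298 K, Grimme's treatment of low modes. One initial conformer stands behind the barrier. End minus start comes to 0.1 kcal/mol in electronic energy, and the two count as level. In free energy at 298 K the end lies at 1.2 kcal/mol against the start. The potential imitates ωB97M-V/def2-TZVPD. The guess for the barrier in electronic energy, 16.5 kcal/mol, came out 8.5 kcal/mol too low. Only this passage was computed, not the one that brings C10 past C3.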